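Next to palladium sit a ring carbon, a phosphorus and an oxygen, and the step reads as follows: `[Pd+:6](<-[OH:3][B-:2]1(OCCO1)[c:1]1ccc(F)cc1)([c:5]1c(nc2N(S(=O)(=O)N=C(c2n1)N)CC)C)<-[P:4](C1CCCCC1)(C1CCCCC1)C1CCCCC1>>[Pd:6](<-[OH:3][B:2]1OCCO1)([c:1]1ccc(cc1)F)(<-[P:4](C1CCCCC1)(C1CCCCC1)C1CCCCC1)[c:5]1c(nc2c(n1)C(N)=NS(N2CC)(=O)=O)C`. The ring carbon C5 belongs to a pyrazine that carries a methyl group beside C5 and is fused to a cyclic sulfonyl amidine, with an ethyl group on its ring nitrogen and an amino group on its amidine carbon. The phosphine is tricyclohexylphosphine, bound through P4. The oxygen O3 holds a hydrogen, is bonded to boron B2, and gives both electrons to Pd6. Besides O3, B2 carries an ethylenedioxy ring and, through C1, a para-fluorophenyl group. The drawing marks Pd6 positive and B2 negative at the start, and at the end both atoms stand neutral. The step is an aryl transfer from boron to palladium (a transmetalation). The group on the move is the para-fluorophenyl, and the bond Pd6-C1 is completed, and C1-B2 is lost. In the end drawing, Pd6 holds C1, C5, P4 and O3, while B2 keeps O3 and its ethylenedioxy ring. Both energies and geometries stem from OrbMol v2 (a neural network potential). Where does the aryl carbon stand before the transfer begins? The drawing leaves it out, but C1 bridges B2 and Pd6 from the start. Only this step of the coupling was computed, starting from the bound boronate. How far does the aryl group travel, and what happens to the links through O3? At the outset Pd6-C1 is 2.32 Å, at the top 2.15 Å, at the finish 2.04 Å. C1-B2 goes from 1.64 Å at the outset to 2.01 Å at the top. B2-O3 moves from 1.56 Å through 1.46 Å at the top to 1.38 Å. At the outset Pd6-O3 is 2.13 Å, at the top 2.17 Å. How are the atoms around Pd6 arranged? At the top the four atoms on Pd6 pair off, C1 across from P4 and O3 across from C5, and the angle C5-Pd6-O3 reads 171° at the top, against 172° at the outset and 174° at the finish. Pd6-P4 moves from 2.28 Å at the outset to 2.34 Å at the top and to 2.40 Å at the finish. The potential imitates ωB97M-V/def2-TZVPD. What does the path cost in energy? Gas-phase electronic energy is meant, counted from the first minimum. The path crosses a barrier of 10.6 kcal/mol. The path was followed from a single initial conformer. The step ends 2.0 kcal/mol below its start, leaving a barrier of 12.6 kcal/mol for the way back.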